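`O=[C:3]([N:6]1[CH2:5][CH2:4][N:9]([C:8](/C=C/c2ccc(Sc3cc4[nH]c(O)nc4cc3Cl)c(Cl)c2)=[O:2])[CH2:1][CH2:10]1)[CH3:7]`

Rings first: a benzene fused to an imidazole that carries a hydroxyl, that fused benzene joined through a sulfur bridge to a second benzene, and that second benzene joined through an alkene chain to the carbonyl C8, which sits on N9 of a piperazine. Each benzene carries a chlorine. `O=[C:3]([N:6]1[CH2:5][CH2:4][N:9]([C:8](/C=C/c2ccc(Sc3cc4[nH]c(O)nc4cc3Cl)c(Cl)c2)=[O:2])[CH2:1][CH2:10]1)[CH3:7]` The piperazine runs N6, C5, C4, N9, C1, C10 and back to N6, with the two nitrogens opposite each other and four methylene groups between them. N6 holds an acetyl group through C3, with C7 as its methyl. N9 holds the whole long arm through C8, and O2 is the oxygen on that carbonyl. The motion is a piperazine ring moving out of its chair. What shape sits at the far end of the motion? Does N6 keep its bonds in one plane along the way? Do the amide links at C3-N6 and N9-C8 turn out of plane at the saddle point? What does the trip cost, and where does it end? The source of geometries and energies is OrbMol v2, a neural network potential. The two minima are a chair and a boat-like form. The potential mimics ωB97M-V in def2-TZVPD. Now the nitrogens and their amide links. The total of the bond angles around N6 is about 360° in the chair, 359° in the transition structure and about 360° in the boat-like form. The twist about C3-N6 (zero when flat) is about 5° in the transition state. The twist about N9-C8 (zero when flat) is about 5° at the transition state. Barriers start from the starting minimum, in gas-phase electronic energy. The path includes a climb of 6.8 kcal/mol to the saddle point. One initial conformer stands behind the barrier. The step ends 1.8 kcal/mol above its start. That leaves 5.0 kcal/mol for the reverse step. Other ways out of this chair, and the other chair, were not computed.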